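Start with what hangs on each reacting atom, read from `O=[C:8]=[C:7](Br)Br.[CH:4]#[CH:9]>>O=[C:8]1[C:7](Br)(Br)[CH:9]=[CH:4]1`. On the left, C7 carries two bromine atoms and is double-bonded to C8. C8 carries the oxygen, also by a double bond. C4 and C9 each carry one hydrogen and are triple-bonded to each other. So the groups are two bromines on one carbon, an oxygen on the next, and one hydrogen on each alkyne carbon.

The step drawn here, read from left to right, is a [2+2] cycloaddition of a ketene with an alkyne to a cyclobutenone.

Now the bookkeeping. Two bonds form: C7-C9 and C8-C4. As drawn, nothing breaks outright. C7-C8 drops to a single bond, and C4-C9 drops from a triple to a double bond. Count the neighbours of each carbon on both sides of the arrow. C7 starts with three, the two bromines and C8, and ends with four, with C9 added. C8 starts with two, the oxygen and C7, and ends with three, with C4 added. C4 and C9 each start with two, a hydrogen and each other, and each ends with three.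

The product ring has four members, running C8, C7, C9, C4 around it. C8 is its carbonyl carbon, with the oxygen double-bonded to it as on the left. On one side of C8 stands C7 with both bromines, and the two carbon-bromine bonds are there on both sides of the arrow. On the other side of C8 stands C4, which keeps its hydrogen and is double-bonded to C9. C9 keeps its hydrogen too and is bonded to C7, which closes the ring.

As drawn, the two alkyne carbons are alike, and the labels alone tell them apart. The two ketene carbons differ: C8 carries the oxygen, C7 the two bromines. So the two new bonds differ as well: C8-C4 joins the alkyne to the carbon bearing oxygen, and C7-C9 joins it to the carbon bearing the bromines. Those are the two bonds to keep an eye on along the path.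

Energies are electronic, at B3LYP-D3(BJ)/def2-SVP in the gas phase, counted from the complex of the two partners; how far a bond has come means the share made of its change in Wiberg bond order between the path's two ends. 22.4 kcal/mol up to the saddle point, -50.7 kcal/mol from end to end of the path. At the saddle point C7-C9 measures 2.82 Å (bond order 0.15) and C8-C4 measures 1.74 Å (bond order 0.55). At the saddle point the two forming bonds have come 35% of their way on the mean; its class, 39 steps computed alike, has a median of 42%, with eight of ten from 29% to 46%: this step lies inside that span. Of these steps the half with a reaction energy of -40.0 kcal/mol or under has its saddle points at a median of 36%, the other half at 45%: in this class the bonds have come less far at the saddle points of the more downhill steps; this step is of the more downhill half. Beside two other classes computed alike, from the most downhill on, each with its median reaction energy and the median of how far the bonds have come at its saddle points: this step's own class, 39 steps: -40.0 kcal/mol, 42%; 45 steps of the kind a gas-phase addition of the O-H bond of a single water or alcohol molecule across a carbonyl oxide: -31.3 kcal/mol, 27%; 90 steps of the kind a 1,3-shift of a silyl group from nitrogen to oxygen: +4.7 kcal/mol, 50%. Over the steps of this step's class the bond in C7-C9's place is the further along at the saddle point in 0 of every 100, the one in C8-C4's place in 97; in 3 the two are level or no call can be made; in this step C8-C4 is the further along. In this step's class the bonds have come within 13 points of the class's median in eight of ten or more of the steps: so much to allow for on a next step of the class; less far the more downhill that next step is.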